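At the reactant end of the path there are two separate molecules, and every bond is still as drawn on the left. The reaction as drawn is `C/[N+:1]([O-:5])=[CH:3]/c1cccc(C#N)c1.C[C:8](C)=[S:2]>>C[N:1]1[O:5][C:8](C)(C)[S:2][C@H:3]1c1cccc(C#N)c1`. In the nitrone, N1 carries a methyl group and a formal positive charge, O5 carries a formal negative charge, and a double bond joins N1 to C3. C3 bears one hydrogen and a benzene ring with a cyano group in the meta position. In the other molecule, C8 carries two methyl groups and a double bond to S2.

The right-hand side shows a single molecule containing a ring of five atoms. That ring runs from N1 through O5, C8, S2 and C3 back to N1. Reading the two sides against each other, two bonds form: C3-S2 and O5-C8. C3-N1 drops to a single bond, and S2-C8 drops to a single bond. N1 and O5 are bonded on both sides, and neither atom carries a formal charge on the right. The cyano group and the methyl groups keep their bonds as drawn.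

The step drawn here, read from left to right, is a 1,3-dipolar cycloaddition of a nitrone to a thiocarbonyl group.

The discussion here keeps to what the calculation shows for this one step. In what comes, unless something else is named, an energy here is an electronic energy at B3LYP-D3(BJ)/def2-SVP in the gas phase and a barrier is counted from the complex of the two partners. For the bonds, the bond orders are of Wiberg's kind, in the IAO basis. Along the path the bonds change in one stage.

The pairs of atoms to watch along the path are S2 with C3 and O5 with C8. Along the computed path, 25% into the stretch of the path in which the bonds change, the electronic energy at B3LYP-D3(BJ)/def2-SVP in the gas phase stands at 4.9 kcal/mol above the complex of the two partners; C3-S2 is 2.77 Å long (bond order 0.11), O5-C8 is 2.32 Å long (0.16).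

How high is the barrier that separates the complex of the two partners from the ring? The climb comes out as a barrier of 7.6 kcal/mol at B3LYP-D3(BJ)/def2-SVP in the gas phase, in electronic energy, above the complex of the two partners. Beside it stands a barrier of 9.0 kcal/mol at ωB97M-V/def2-TZVP//B3LYP-D3(BJ)/def2-SVP in the gas phase, in electronic energy, above the complex of the two partners.

Where on the stretch of changing bonds does the transition state lie? 51% of the stretch of the path in which the bonds change lies before the transition state.

How far have the two forming bonds come at the transition state? Early or late is judged here by the bond orders: on average the two forming bonds have come 39% of their way at the transition state (early under 40%, late over 60%), which makes it early; the place on the way, in per cent of the stretch, is a second measure.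

The lengths of C3-S2 and O5-C8 come next. The calculation finds that 51% into the stretch of the path in which the bonds change, the electronic energy at B3LYP-D3(BJ)/def2-SVP in the gas phase stands at 7.6 kcal/mol above the complex of the two partners; C3-S2 is 2.53 Å long (bond order 0.31), O5-C8 is 1.97 Å long (0.41).

In the calculation, the point at 51% of that stretch is not the path's end: its energy stands 18.8 kcal/mol above the minimum at the product end of the path. The calculation gives a -11.2 kcal/mol reaction energy at B3LYP-D3(BJ)/def2-SVP in the gas phase, in electronic energy, between the minima at the two ends of the path.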